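Take the two molecules as drawn, the sulfide `C[S:7]c1ccc(Cl)cc1` and the peroxy acid `C[C:4](=[O:2])[O:9][OH:3]`. Sulfur S7 carries a methyl group and a chlorophenyl ring, with the chlorine opposite the sulfur. In the acid, C4 carries a methyl group, a double bond to O2 and a single bond to O9. O9 is joined to O3, and O3 carries the hydrogen H3. What must change to reach the products? S7-O3 forms. O3-O9 breaks. O3-H3 breaks too, and H3-O2 forms. O9-C4 rises to a double bond, and C4-O2 drops to a single bond. You end with the sulfoxide `C[S@@](=O)c1ccc(Cl)cc1` and acetic acid `CC(=O)O`.

Where do the geometries come from? The saddle point and the minima on both sides were optimised at B3LYP-D3(BJ)/def2-SVP, and every other level you meet here is a single point on those geometries. That leaves you with open questions. How high is the barrier at each level? What does the reaction energy come to? How far does each barrier stand from the one at the geometry's own level?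

Now for the energies. From here on, what follows is electronic energy at B3LYP-D3(BJ)/def2-SVP in the gas phase wherever nothing else is named, with each barrier counted from the separated molecules. Start where the geometries were found: the calculation gives a barrier of 5.9 kcal/mol in electronic energy above the separated molecules at B3LYP-D3(BJ)/def2-SVP in the gas phase. And the energy of the whole conversion? For the two sides you get a reaction energy in electronic energy between the separate, relaxed molecules of the two sides at B3LYP-D3(BJ)/def2-SVP in the gas phase that comes to -29.2 kcal/mol.

Which level comes next? The next one changes both the functional and the basis set, on the same structures. On those geometries you now find a barrier of 10.4 kcal/mol in electronic energy above the separated molecules at PBE0-D3(BJ)/def2-TZVP//B3LYP-D3(BJ)/def2-SVP in the gas phase. Beside it stands a reaction energy in electronic energy between the separate, relaxed molecules of the two sides at PBE0-D3(BJ)/def2-TZVP//B3LYP-D3(BJ)/def2-SVP in the gas phase that comes to -42.9 kcal/mol. Which way does the barrier shift, and by how much? In electronic energy in the gas phase, the change from B3LYP-D3(BJ)/def2-SVP to PBE0-D3(BJ)/def2-TZVP//B3LYP-D3(BJ)/def2-SVP raises the barrier, counted from the separated molecules, by 4.6 kcal/mol.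

The last two levels share one functional and differ in basis set, so take them as a pair. What does the first of the pair give you? The calculation arrives at a barrier of 14.0 kcal/mol in electronic energy above the separated molecules at ωB97X-D/6-311+G(d,p)//B3LYP-D3(BJ)/def2-SVP in the gas phase. Its counterpart for the two sides is a reaction energy in electronic energy between the separate, relaxed molecules of the two sides at ωB97X-D/6-311+G(d,p)//B3LYP-D3(BJ)/def2-SVP in the gas phase that comes to -33.5 kcal/mol. And the shift? In electronic energy in the gas phase, the change from B3LYP-D3(BJ)/def2-SVP to ωB97X-D/6-311+G(d,p)//B3LYP-D3(BJ)/def2-SVP raises the barrier, counted from the separated molecules, by 8.1 kcal/mol.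

Now change the basis set and keep everything else. The second of the pair yields a barrier of 16.9 kcal/mol in electronic energy above the separated molecules at ωB97X-D/def2-TZVP//B3LYP-D3(BJ)/def2-SVP in the gas phase. For the two sides, you find a reaction energy in electronic energy between the separate, relaxed molecules of the two sides at ωB97X-D/def2-TZVP//B3LYP-D3(BJ)/def2-SVP in the gas phase that comes to -43.2 kcal/mol. One last question for you: what is the shift this time? In electronic energy in the gas phase, the change from B3LYP-D3(BJ)/def2-SVP to ωB97X-D/def2-TZVP//B3LYP-D3(BJ)/def2-SVP raises the barrier, counted from the separated molecules, by 11.0 kcal/mol.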